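The ring of reacting atoms at the transition state of `C[C:6](C)=[CH:2]O.N[CH:3]=[O:5]>>C[C:6]1(C)[C@@H:3](N)[O:5][C@@H:2]1O` holds four atoms: C6, C3, O5 and C2. The steps classed with this one are steps that start from two molecules, taken from a public data set and computed anew; they share one pattern of bonds with it: a carbon-carbon bond forms, a carbon-oxygen bond forms, a carbon-carbon double bond becomes a single bond and a carbon-oxygen double bond becomes a single bond. The class takes in which changing bonds share an atom and leaves out all else in a structure; in size the members go up to 10 non-hydrogen atoms. The first molecule, `C[C:6](C)=[CH:2]O`, is an enol, and its carbon-carbon double bond joins C6 to C2. C6 carries two methyl groups and no hydrogen, while C2 carries a hydroxyl group and one hydrogen. The second molecule, `N[CH:3]=[O:5]`, is formamide. Its carbonyl carbon C3 carries an amino group and one hydrogen, and its carbonyl oxygen O5 is bonded to C3 alone. The two molecules join across both of these double bonds. The new bond C6-C3 forms between the enol carbon with the two methyl groups and the carbonyl carbon. The new bond C2-O5 forms between the enol carbon with the hydroxyl group and the carbonyl oxygen. C6-C2 drops to a single bond, and C3-O5 drops to a single bond. The product, `C[C:6]1(C)[C@@H:3](N)[O:5][C@@H:2]1O`, contains a new four-membered ring of three carbons and one oxygen. In it, C6 is bonded to four carbons and O5 to two. C3 and C2 are stereocentres as drawn, and each is now bonded to both C6 and O5. The two barriers told here count from the separated molecules; in this class two molecules meet at the saddle point; all at B3LYP-D3(BJ)/def2-SVP, geometries and harmonic frequencies too, as ideal gases at 298.15 K and 1 atm each. Three terms lead from the electronic barrier to the free energy of activation: zero-point energy, thermal enthalpy, and minus the temperature times the entropy, each as a change. +14.4 kcal/mol: that is the correction of this step, whose barrier is 47.3 kcal/mol in electronic energy and 61.7 kcal/mol in free energy. Two molecules become one unit at the saddle point, so free motion turns into vibration: the entropy term alone comes to +14.0 kcal/mol. 181 of this class's steps give a median correction of +13.7 kcal/mol; their middle four fifths span +12.1 kcal/mol to +15.3 kcal/mol; the step told here lies inside that range. The rule to carry over: electronic barrier plus 13.7 kcal/mol gives the barrier in free energy, within 1.6 kcal/mol for at least four in five counted steps. On this step the rule predicts 61.0 kcal/mol, the calculation finds 61.7 kcal/mol, 0.7 kcal/mol away, inside the margin.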